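Which groups sit on or next to the reacting atoms? The step is drawn as `[cH:9]1[cH:2][n:10][n:4][cH:7][n:8]1.CCOC(=O)/[CH:5]=[CH:1]/C>>CCOC(=O)[C@H:5]1[C@@H:2]2[CH:9]=[N:8][C@@H:7]([N:4]=[N:10]2)[C@@H:1]1C`.

The step drawn here, read from left to right, is a Diels-Alder reaction of an azine with an alkene or allene.

What are the two molecules on the left? The azine `c1cnncn1` is a six-membered ring of three carbons and three nitrogens, and each carbon carries one hydrogen. The alkene `C/[CH:1]=[CH:5]/C(=O)OCC` is an ethyl ester: the ester group stands on C5 and a methyl group on C1, the two ends of the double bond C5-C1.

Which atoms of the ring react? C2 and C7 stand opposite each other in the ring, and they are its reacting atoms.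

What is new on the right? Two bonds form: C2-C5 joins C2 to the carbon bearing the ester group, and C7-C1 joins C7 to the carbon bearing the methyl group. Neither molecule loses an atom, and the right side is the one molecule `CCOC(=O)[C@@H]1[C@@H](C)[C@H]2N=C[C@@H]1N=N2`.

What becomes of the bonds at the reacting atoms? C5-C1 drops to a single bond. In the ring, C2-N10, C9-C2, N4-C7 and C7-N8 each drop to a single bond, while N10-N4 rises to a double bond and C9-N8 rises to a double bond.

How are the atoms linked in the product? C2 and C7 are bridgeheads, joined by three two-atom bridges: C5-C1, N10-N4 and C9-N8.

The two reaction energies told here are taken between the separate, relaxed molecules of the two sides, as the product side's energy less the reactant side's; the class is one in which two molecules become one; geometries, harmonic frequencies and energies are all computed at B3LYP-D3(BJ)/def2-SVP in the gas phase. The correction of this step is +4.0 kcal/mol: its reaction energy is -12.0 kcal/mol in electronic energy and -8.0 kcal/mol with zero-point energy. Zero-point energy is what vibrations hold even at absolute zero; two molecules end as one, so free motion has turned into further vibrations, and the product side holds more zero-point energy. Leaving the class aside and counting all 22,029 computed steps in which two molecules become one, none larger than 28 non-hydrogen atoms, the corrections have their median at +4.5 kcal/mol; +3.4 kcal/mol to +5.6 kcal/mol holds four in five; for a similar step of a class not counted here: add 4.5 kcal/mol to its electronic reaction energy; margin 1.1 kcal/mol. That count is mostly of cycloadditions, though, and a whole class of any kind can lie outside its margin. For the 586 steps counted in this class alone the correction has a median of +4.1 kcal/mol and spans +3.6 kcal/mol to +4.6 kcal/mol in four cases of five; the step told here stands inside that range. Knowing the class sharpens the estimate: add 4.1 kcal/mol to the electronic reaction energy of a further step to reach the one with zero-point energy, margin 0.5 kcal/mol (how far that range reaches from its median); such a margin covers the correction alone and says nothing of how accurate either reaction energy is. On this step, by the count of molecules alone, -12.0 kcal/mol plus 4.5 kcal/mol gives -7.5 kcal/mol, 0.5 kcal/mol from the computed -8.0 kcal/mol: inside the count's margin of 1.1 kcal/mol. By the class's rule the estimate is -12.0 kcal/mol plus 4.1 kcal/mol, or -7.9 kcal/mol: a gap of 0.1 kcal/mol to the computed -8.0 kcal/mol, inside that rule's margin of 0.5 kcal/mol; the nearer estimate is the class's.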